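Look first at the reaction as drawn: `c1ccc(O/[CH:6]=[CH:4]/[CH2:3][SiH3:1])cc1>>c1ccc(O[C@@H:6]([SiH3:1])[CH:4]=[CH2:3])cc1`. On the left, a silyl group sits on C3, a methylene carbon, and C3 is joined to C4, which stands in a double bond to C6. C6 carries the oxygen of the phenoxy group. On the right, the silyl group sits on C6, beside that oxygen, and C3 has become the end carbon of a vinyl group. What has to change? Si1-C6 forms and Si1-C3 breaks, while C3-C4 rises to a double bond and C4-C6 drops to a single bond. The step drawn here, read from left to right, is a 1,3-silyl shift of an allylsilane.

So how high is the climb? And when somebody asks for the barrier, which number do you quote?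

You need a convention before you can answer: energies are given in electronic energy at ωB97M-V/def2-TZVP//B3LYP-D3(BJ)/def2-SVP in the gas phase, unless something else is named, and a barrier is counted from the reactant at its lowest located minimum. Start with that electronic energy, where the calculation gives a barrier in electronic energy above the reactant at its lowest located minimum at ωB97M-V/def2-TZVP//B3LYP-D3(BJ)/def2-SVP in the gas phase that comes to 51.7 kcal/mol. What happens when you bring in zero-point energy? The step then shows a barrier in electronic energy with zero-point energy above the reactant at its lowest located minimum at ωB97M-V/def2-TZVP//B3LYP-D3(BJ)/def2-SVP in the gas phase that comes to 50.5 kcal/mol. Next comes enthalpy, and with it the step has a barrier in enthalpy above the reactant at its lowest located minimum at ωB97M-V/def2-TZVP//B3LYP-D3(BJ)/def2-SVP in the gas phase that comes to 50.0 kcal/mol.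

Now turn to free energy. Here the step has a barrier in free energy (harmonic, 1 atm) above the reactant at its lowest located minimum at ωB97M-V/def2-TZVP//B3LYP-D3(BJ)/def2-SVP in the gas phase that comes to 51.9 kcal/mol. And if you treat the low modes differently? You get a barrier in free energy (low modes after Grimme, 1 atm) above the reactant at its lowest located minimum at ωB97M-V/def2-TZVP//B3LYP-D3(BJ)/def2-SVP in the gas phase that comes to 51.3 kcal/mol.

The standard state of a free energy for a dissolved species is the reference concentration at which each species is counted. What does the other standard state give? The harmonic treatment yields a barrier in free energy (harmonic, 1 M) above the reactant at its lowest located minimum at ωB97M-V/def2-TZVP//B3LYP-D3(BJ)/def2-SVP in the gas phase that comes to 51.9 kcal/mol, and the treatment of low modes yields a barrier in free energy (low modes after Grimme, 1 M) above the reactant at its lowest located minimum at ωB97M-V/def2-TZVP//B3LYP-D3(BJ)/def2-SVP in the gas phase that comes to 51.3 kcal/mol.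

Now hold the structures still and change the method. How far does the number move? Keeping the structures of the saddle point and of the minima on both sides as B3LYP-D3(BJ)/def2-SVP gave them, the barrier in electronic energy above the reactant at its lowest located minimum in the gas phase is 53.4 kcal/mol at B3LYP-D3(BJ)/def2-SVP, 51.7 kcal/mol at M06-2X/6-311+G(d,p), 52.1 kcal/mol at M06-2X/6-31G(d), 50.4 kcal/mol at M06-2X/def2-TZVP and 51.7 kcal/mol at ωB97M-V/def2-TZVP. Written as a shift, going from B3LYP-D3(BJ)/def2-SVP to M06-2X/def2-TZVP//B3LYP-D3(BJ)/def2-SVP, in electronic energy in the gas phase, lowers the barrier, counted from the reactant at its lowest located minimum, by 3.0 kcal/mol.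

What about a continuum around the molecule? For the first solvent, going from the gas phase to the SMD (solvation model based on density) continuum model of acetonitrile at B3LYP-D3(BJ)/def2-SVP, in electronic energy, moves the barrier, counted from the reactant at its lowest located minimum, by 0.4 kcal/mol, which counts as about the same. For the second, going from the gas phase to the SMD (solvation model based on density) continuum model of toluene at B3LYP-D3(BJ)/def2-SVP, in electronic energy, moves the barrier, counted from the reactant at its lowest located minimum, by 0.1 kcal/mol, which counts as about the same.

Where does the step lead? The step has a reaction energy in electronic energy between the minima at the two ends of the path at ωB97M-V/def2-TZVP//B3LYP-D3(BJ)/def2-SVP in the gas phase that comes to 7.8 kcal/mol. It also has a reaction energy in electronic energy between the minima at the two ends of the path at B3LYP-D3(BJ)/def2-SVP in the gas phase that comes to 8.1 kcal/mol.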